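`C/[N:1]=[N+:8](\C)[N-:5]C(=O)C(F)(F)F.N#CC[C:3]#[CH:4]`

A methyl group sits on N1 of the azimine `C/[N:1]=[N+:8](\C)[N-:5]C(=O)C(F)(F)F`, and another methyl group sits on the middle nitrogen N8, which carries the formal positive charge. The other end nitrogen, N5, carries the formal negative charge and a trifluoroacetyl group, attached through its carbonyl carbon. N1 is joined to N8 by a double bond, and N8 is joined to N5 by a single bond. The other molecule, `N#CC[C:3]#[CH:4]`, is a terminal alkyne: C4 bears a hydrogen, and C3 bears a methylene group that carries the cyano group. The reaction joins both end nitrogens of the azimine to the two alkyne carbons: the new bond N1-C4 forms between the methyl-bearing nitrogen and the hydrogen-bearing carbon, and the new bond N5-C3 forms between the acylated nitrogen and the carbon with the cyanomethyl group. N1-N8 drops to a single bond, the triple bond C4-C3 becomes a double bond, and the formal charges on N8 and N5 disappear. The product `C[N:1]1[N:8](C)[N:5](C(=O)C(F)(F)F)[C:3](CC#N)=[CH:4]1` has a new ring of five atoms, made up of three neighbouring nitrogens and two carbons. Each of its nitrogens N1, N8 and N5 now carries three single bonds.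

Of this reaction's class 47 reactions are computed by us and summarised on a card (the numbers of one class's reactions, counted together); each is, as drawn, a 1,3-dipolar cycloaddition of an azimine to an alkyne; these reactions all pair an azimine that bears methyl groups on its middle nitrogen and one end nitrogen and a group on the other, with a terminal alkyne; where a reaction has more than one path, the card counts the one that bonds the substituted carbon of the alkyne to the end nitrogen of the dipole that bears no methyl group; they have 15 to 19 non-hydrogen atoms in all. A barrier counts from the separated molecules; all energies are electronic, at ωB97M-V/def2-TZVP//B3LYP-D3(BJ)/def2-SVP in the gas phase. Half of the card's barriers lie under 15.1 kcal/mol, half over it; the middle eight tenths reach from 11.3 kcal/mol to 17.7 kcal/mol. On its own members, one left out at a time, the card's estimate errs by 2.4 kcal/mol on the mean and stays within two kcal/mol for 51% of them. The estimate for this reaction is 15.2 kcal/mol: the median of the members beside it. This reaction's own calculation finds a barrier of 8.7 kcal/mol. The range of eight in ten of the card's barriers has this one under its lower end. The estimate missed by 6.5 kcal/mol, too high; that is larger than the card's mean error of 2.4 kcal/mol. At the saddle point, the card has N1-C4 between 1.96 Å and 2.06 Å in eight of ten reactions and estimates 2.01 Å; calculated: 2.06 Å; the card has N5-C3 between 2.24 Å and 2.46 Å in eight of ten reactions and estimates 2.33 Å; calculated: 2.20 Å. Which of the two forming bonds is the longer, the estimate has right: N5-C3.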